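In `O=[N+]([O-])/[CH:4]=[CH:7]/[CH:1]=[CH2:6].C/[N:8]=[CH:5]/C1CCC1>>C[N:8]1[CH2:6][CH:1]=[CH:7][C@@H:4]([N+](=O)[O-])[C@H:5]1C1CCC1` the nitro group stands on C4, a terminus of the diene `[CH2:6]=[CH:1]/[CH:7]=[CH:4]/[N+](=O)[O-]`, and the imine `C/[N:8]=[CH:5]/C1CCC1` carries a methyl group on N8 and a cyclobutyl group on C5. The hydrogen member pairs the same imine with `[CH2:4]=[CH:7][CH:1]=[CH2:6]`, which has hydrogen in that place on C4. Two bonds form: C4-C5 joins the diene terminus to the imine carbon, and C6-N8 joins the methylene end to the imine nitrogen. Across the diene, C4-C7 and C1-C6 each drop to a single bond and C7-C1 rises to a double bond. In the imine, C5-N8 drops to a single bond. The one change therefore sits directly on an atom that gains a bond, while C6 lies three bonds away from it along the diene.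

The forecaster reasoned that a neutral imine would be a mismatched partner for the plain diene in either direction. To the forecaster, the nitro group would turn the conjugated diene into a strong acceptor with a large orbital coefficient at C6. It reasoned that the nucleophilic N8 would attack that atom. The forecaster expected charge transfer out of the nitrogen lone pair to stabilise the transition state. The forecaster judged that the gas phase would temper this gain. The forecaster expected a lower barrier for the nitro member and guessed the size of the gap.

Unless something else is named, an energy here is an electronic energy at ωB97M-V/def2-TZVP on geometries from B3LYP-D3(BJ)/def2-SVP in the gas phase and a barrier is counted from the separated molecules. Each member's transition state is the endo one; the exo paths are not compared here. On the direction of the effect, the blind forecast that the nitro member would have the lower barrier holds: the barrier in electronic energy above the separated molecules at ωB97M-V/def2-TZVP//B3LYP-D3(BJ)/def2-SVP in the gas phase for the nitro member, 20.1 kcal/mol, is lower than that for the hydrogen member, 25.7 kcal/mol. The blind forecast of 4.0 kcal/mol for the gap by which the nitro member would lie below the other, both barriers taken in electronic energy above the separated molecules at ωB97M-V/def2-TZVP//B3LYP-D3(BJ)/def2-SVP in the gas phase, came out 1.6 kcal/mol too small, which counts as a hit. In the calculation, the barrier in electronic energy above the separated molecules at ωB97M-V/def2-TZVP//B3LYP-D3(BJ)/def2-SVP in the gas phase of the nitro member lies 5.6 kcal/mol below that of the hydrogen member. Taken at the level of the geometries, the barrier in electronic energy above the separated molecules at B3LYP-D3(BJ)/def2-SVP in the gas phase for the nitro member, 13.1 kcal/mol, is lower than that for the hydrogen member, 20.0 kcal/mol.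

The two transition states can now be set side by side, one bond at a time. The bond orders are of Wiberg's kind, in the IAO basis and the charges are IAO charges, at B3LYP-D3(BJ)/def2-SVP. The bond to ask about next is C4-C5, which closes on the carbon that bears the group. In the optimised structures, C4-C5 at the transition state of the hydrogen member, 2.25 Å, is shorter than that bond at the transition state of the nitro member, 2.45 Å. The other new bond is C6-N8, at the far end of the diene, and here C6-N8 at the transition state of the nitro member, 1.93 Å, is shorter than that bond at the transition state of the hydrogen member, 2.02 Å. Within the nitro member, C6-N8 is further along than C4-C5 at the transition state of the nitro member. Along the path, the transition state of the nitro member is early, while the transition state of the hydrogen member is central.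

The charges on the reacting atoms come next, beginning at the carbon with the group: the charge on C4 at the transition state of the nitro member, -0.17 e, is more positive than that at the transition state of the hydrogen member, -0.32 e. At the methylene end, the charge on C6 at the transition state of the hydrogen member, -0.18 e, is more negative than that at the transition state of the nitro member, -0.15 e. On the imine, the charge on C5 at the transition state of the hydrogen member, 0.03 e, is more negative than that at the transition state of the nitro member, 0.06 e, and the charge on N8 at the transition state of the hydrogen member, -0.25 e, is more negative than that at the transition state of the nitro member, -0.20 e. The step ends in the ring `CN1CC=C[C@@H]([N+](=O)[O-])[C@H]1C1CCC1` for the nitro member and `CN1CC=CC[C@@H]1C1CCC1` for the hydrogen member, and for these the reaction energy in electronic energy between the separate, relaxed molecules of the two sides at ωB97M-V/def2-TZVP//B3LYP-D3(BJ)/def2-SVP in the gas phase for the nitro member, -34.4 kcal/mol, is lower than that for the hydrogen member, -32.7 kcal/mol.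

Which distance at the transition state goes with the barrier in this pair?

In this pair the lower barrier in electronic energy above the separated molecules at ωB97M-V/def2-TZVP//B3LYP-D3(BJ)/def2-SVP in the gas phase goes with the shorter C6-N8 distance at the transition state.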